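`C[C:2]#[N+:6][C-:9](C1CCCC1)[CH:5]=[CH2:8]>>C[C:2]1=[N:6][C:9](C2CCCC2)=[CH:5][CH2:8]1`

`CO[C-:9]([CH:5]=[CH2:8])[N+:6]#[C:2]C>>CO[C:9]1=[CH:5][CH2:8][C:2](C)=[N:6]1`

One class holds both reactions shown: taken from left to right as drawn, either one is a 1,5-electrocyclisation of a C-vinyl nitrile ylide.

The cyclopentyl member and the methoxy member share one open chain of five atoms on the left-hand side, C2, N6, C9, C5 and C8, and one change of bonds. On that side, C2 carries a methyl group and is joined to N6 by a carbon-nitrogen triple bond, N6 bears a formal positive charge and C9 a formal negative charge, and C9 is attached to a vinyl unit made of C5 and its terminal methylene carbon C8. The right-hand side of each reaction is an uncharged five-membered ring with one nitrogen atom in it. C2-C8 forms and joins the two ends of the chain. C9-C5 rises to a double bond, and C5-C8 drops to a single bond. The carbon-nitrogen triple bond is gone, a carbon-nitrogen double bond stands in its place, and both formal charges are gone. The one group that is changed stands on C9 on both sides: a cyclopentyl group, bonded through a ring carbon, in the cyclopentyl member, and a methoxy group, bonded through its oxygen atom, in the methoxy member. C9 is thus an atom whose bonds change. It is no end of C2-C8: N6 stands between C9 and C2, and C5 between C9 and C8.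

At neither level is a structure relaxed again: reactants and products stand as optimised at B3LYP-D3(BJ)/def2-SVP; lower means more negative or less positive, and a lower member is named only where the two differ by more than 1.0 kcal/mol; a reaction energy is, for both members, the difference between the reactant and the product, each at its lowest located minimum, left-hand side subtracted from right-hand side; gas phase and electronic energy are common to the four reaction energies. At B3LYP/def2-SVP, -43.8 kcal/mol is computed as the reaction energy of the cyclopentyl member, -44.9 kcal/mol as that of the methoxy member: a difference of 1.1 kcal/mol, and the methoxy member lies lower. Taken at B3LYP-D3(BJ)/def2-SVP, the reaction energy is -44.2 kcal/mol in the cyclopentyl member's case and -45.8 kcal/mol in the methoxy member's; the methoxy member's reaction energy is the lower of the two, by 1.6 kcal/mol. Run the methoxy member's reaction forwards and the cyclopentyl member's backwards, on paper: the energy of that exchange is the methoxy member's reaction energy less the cyclopentyl member's. The shifts from B3LYP/def2-SVP to B3LYP-D3(BJ)/def2-SVP are -0.4 kcal/mol (the cyclopentyl member) and -0.9 kcal/mol (the methoxy member); the difference between the two changes by 0.5 kcal/mol, from -1.1 kcal/mol to -1.6 kcal/mol. For 121 counted pairs from 108 reactions of the class, signs aside, the median is 0.9 kcal/mol for a reaction energy's shift and 0.5 kcal/mol for a difference's change, and 0.9 kcal/mol bounds the change in eight pairs out of ten; ranking is possible at B3LYP/def2-SVP for 87 pairs: at B3LYP-D3(BJ)/def2-SVP the ranking comes out the same in 78, opposite in none, too close to call in 9; this pair is one of the pairs counted for the class. If a further pair from the class is to be judged, no correction is applied: the difference at B3LYP/def2-SVP is taken over at B3LYP-D3(BJ)/def2-SVP, and eight times out of ten that misses by 0.9 kcal/mol or less; the ranking is kept in 78 of 87 ranked pairs; for a single reaction energy the median shift is 0.9 kcal/mol: above a difference's 0.5 kcal/mol, yet under twice that; the accuracy of either level is not what these counts test. Held against that rule, this pair's difference changes by 0.5 kcal/mol, within the rule's 0.9 kcal/mol; the ranking is the same both times: the methoxy member lies lower at B3LYP/def2-SVP and at B3LYP-D3(BJ)/def2-SVP.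

How often such an estimate holds was counted on some computed cases of the class; for further cases it may hold less often.

B3LYP-D3(BJ)/def2-SVP puts the reaction energies too high: on the same geometries ωB97M-V/def2-TZVP gives -53.4 kcal/mol for the cyclopentyl member and -54.4 kcal/mol for the methoxy member.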